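Which bonds have to be made and broken can be read from the labels of `[CH3:3][CH2:8][CH2:2][CH:7]=[O:4]>>[CH2:3]=[CH2:8].[OH:4][CH:7]=[CH2:2]`. The class of this step gathers steps that start from one molecule, drawn from two public data sets and recomputed alike, in each of which, as here, a hydrogen-oxygen bond forms, a carbon-carbon bond breaks, a carbon-hydrogen bond breaks, two carbon-carbon single bonds become double bonds and a carbon-oxygen double bond becomes a single bond. For the class it counts which bonds change and which of them share an atom, nothing else in the molecule; no member has more than 10 non-hydrogen atoms.

What is the starting molecule? It is butanal, an open chain of four carbons. C3 is the methyl end, bearing H3 and two further hydrogens. C8 and C2 are methylene groups, each with two hydrogens. C7 is the aldehyde carbon, bearing one hydrogen and doubly bonded to O4.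

Which bonds change between these atoms? O4-H3 forms, and C3-H3 breaks. C8-C2 breaks, which cuts the chain between its two middle carbons. C3-C8 rises to a double bond, C2-C7 rises to a double bond, and C7-O4 drops to a single bond.

What shape do the reacting atoms take at the saddle point? They form a ring of six atoms: O4, H3, C3, C8, C2 and C7.

What is new in the products? Ethene, `[CH2:3]=[CH2:8]`, is two methylene ends joined by the new double bond. Ethenol, `[CH2:2]=[CH:7][OH:4]`, bears a hydroxyl group on C7, with O4 now holding the former H3, and C2 is its methylene end.

Counted from the minimum at the reactant end of the path: electronic energies, gas phase, geometries from B3LYP-D3(BJ)/def2-SVP throughout. +4.8 kcal/mol: by so much this step's barrier moves from B3LYP-D3(BJ)/def2-SVP, 57.1 kcal/mol, to ωB97M-V/def2-TZVP, 61.9 kcal/mol. Over 32 steps of the class, computed alike, that change has a median of +6.4 kcal/mol; its middle eight tenths run from +4.3 kcal/mol to +8.1 kcal/mol: this step lies inside that span. What carries over to a next step computed alike is the barrier at B3LYP-D3(BJ)/def2-SVP plus the class's median, with an allowance of 2.1 kcal/mol, as an estimate of the barrier at ωB97M-V/def2-TZVP: the sum lay that near in eight of ten or more of the steps counted. This step's own barriers, 57.1 kcal/mol at B3LYP-D3(BJ)/def2-SVP and 61.9 kcal/mol at ωB97M-V/def2-TZVP, differ by 4.8 kcal/mol; the sum with the median, 63.5 kcal/mol, is 1.6 kcal/mol off, within the allowance. This step is one of the 32 steps counted.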